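How high is the barrier for this step, and how much does that number depend on the level of theory?

Let us start with the drawing, before any energy. The reaction as drawn is `CC/[CH:3]=[N+:5](/C)[O-:4].C/[CH:8]=[CH:7]\C(F)(F)F>>CC[C@@H:3]1[N:5](C)[O:4][C@@H:7](C(F)(F)F)[C@H:8]1C`. In the first molecule, C3 carries an ethyl group and one hydrogen and is double-bonded to N5. N5 carries a methyl group and the formal positive charge, and O4, attached to N5, carries the formal negative charge. In the second molecule, C8 carries a methyl group, and its double-bond partner C7 carries the trifluoromethyl group.

Now trace the atoms into the product. C3 is joined to C8 and O4 is joined to C7, so two bonds form: C3-C8 and O4-C7. C3-N5 drops to a single bond, and C8-C7 drops to a single bond. The product holds a five-membered ring of C3, N5, O4, C7 and C8, and it carries no formal charges.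

The step drawn here, read from left to right, is a 1,3-dipolar cycloaddition of a nitrone to an alkene.

At the saddle point, which is endo, the reacting atoms form a ring of five atoms. That saddle point and the minima on both sides were optimised at B3LYP-D3(BJ)/def2-SVP, and every other level here is a single point on those geometries. So there are two things to ask. How high is the barrier at the level of the geometry? And what does each of the other levels give?

Unless something else is named, barriers are counted from the separated molecules and given in electronic energy, in the gas phase, at B3LYP-D3(BJ)/def2-SVP. Your first number is then a barrier of 8.0 kcal/mol at B3LYP-D3(BJ)/def2-SVP in the gas phase, in electronic energy, above the separated molecules.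

Now the single points. The first brings a barrier of 13.2 kcal/mol at M06-2X/6-311+G(d,p)//B3LYP-D3(BJ)/def2-SVP in the gas phase, in electronic energy, above the separated molecules. The second brings a barrier of 13.0 kcal/mol at PBE0-D3(BJ)/def2-TZVP//B3LYP-D3(BJ)/def2-SVP in the gas phase, in electronic energy, above the separated molecules. The third brings a barrier of 14.3 kcal/mol at ωB97X-D/6-311+G(d,p)//B3LYP-D3(BJ)/def2-SVP in the gas phase, in electronic energy, above the separated molecules.

You will also want the energy of the whole step, from the separate molecules to the product. At the level of the geometry, the step comes to a -28.3 kcal/mol reaction energy at B3LYP-D3(BJ)/def2-SVP in the gas phase, in electronic energy, between the separate, relaxed molecules of the two sides. The first single point brings a -32.4 kcal/mol reaction energy at M06-2X/6-311+G(d,p)//B3LYP-D3(BJ)/def2-SVP in the gas phase, in electronic energy, between the separate, relaxed molecules of the two sides. The second brings a -28.6 kcal/mol reaction energy at PBE0-D3(BJ)/def2-TZVP//B3LYP-D3(BJ)/def2-SVP in the gas phase, in electronic energy, between the separate, relaxed molecules of the two sides. The third brings a -29.4 kcal/mol reaction energy at ωB97X-D/6-311+G(d,p)//B3LYP-D3(BJ)/def2-SVP in the gas phase, in electronic energy, between the separate, relaxed molecules of the two sides.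

Finally, set each barrier beside the one at the level of the geometry. For the first single point, in electronic energy in the gas phase, the change from B3LYP-D3(BJ)/def2-SVP to M06-2X/6-311+G(d,p)//B3LYP-D3(BJ)/def2-SVP raises the barrier, counted from the separated molecules, by 5.2 kcal/mol. For the second, in electronic energy in the gas phase, the change from B3LYP-D3(BJ)/def2-SVP to PBE0-D3(BJ)/def2-TZVP//B3LYP-D3(BJ)/def2-SVP raises the barrier, counted from the separated molecules, by 5.0 kcal/mol. For the third, in electronic energy in the gas phase, the change from B3LYP-D3(BJ)/def2-SVP to ωB97X-D/6-311+G(d,p)//B3LYP-D3(BJ)/def2-SVP raises the barrier, counted from the separated molecules, by 6.3 kcal/mol.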